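`Clc1ccc(C[S:3][O:1][CH2:9][C:6]#[CH:2])cc1`

The bonds to be made and broken, C2-S3 and C9-O1, are read off the labelled reaction `Clc1ccc(C[S:3][O:1][CH2:9][C:6]#[CH:2])cc1>>Clc1ccc(C[S@:3]([CH:2]=[C:6]=[CH2:9])=[O:1])cc1`. The step drawn here, read from left to right, is a [2,3]-sigmatropic rearrangement of a propargylic sulfenate to an allenyl sulfoxide. On the left stands the sulfenate `[CH:2]#[C:6][CH2:9][O:1][S:3]Cc1ccc(Cl)cc1`. Its divalent sulfur, S3, carries a benzyl group with a chlorine para to the benzylic methylene, and S3 is singly bonded to O1. O1 carries the propargyl chain: the methylene carbon C9, with two hydrogens, is joined to C6, and C6 is triple-bonded to the terminal carbon C2, which bears one hydrogen. On the right stands the allenyl sulfoxide `[CH2:9]=[C:6]=[CH:2][S@:3](=[O:1])Cc1ccc(Cl)cc1`. C2-S3 is the new bond, and it joins sulfur to the carbon that ended the alkyne. C9-O1 is lost, and O1 now has S3 as its only neighbour. O1-S3 rises to a double bond. C2-C6, triple on the left, is drawn double on the right, and C6-C9 rises to a double bond. C2, C6 and C9 make up the allene, with C6 at its centre and C9 as its methylene end. S3 has three different groups in the product, and it is drawn there as a stereocentre with one configuration. One set of geometries, optimised at B3LYP-D3(BJ)/def2-SVP, serves both levels; the comparison is of electronic energies in the gas phase; each reaction energy is taken between the reactant and the product, each at its lowest located minimum. This step's reaction energy is 1.8 kcal/mol at B3LYP-D3(BJ)/def2-SVP and -5.1 kcal/mol at ωB97M-V/def2-TZVP; the shift is -6.9 kcal/mol; the reaction energy's sign turns between the two levels. In this class, with 89 steps counted, the shift has its median at -7.8 kcal/mol; -9.2 kcal/mol to -6.7 kcal/mol holds eight of ten; this step, one of those counted, lies inside that span. With a further step of this class in hand, take 7.8 kcal/mol off its reaction energy at B3LYP-D3(BJ)/def2-SVP to estimate the one at ωB97M-V/def2-TZVP, give or take 1.4 kcal/mol (how far that span reaches from its median); the margin tells how well the one level can stand in for the other in this class, not how accurate either is. This step by the rule: 1.8 kcal/mol less 7.8 kcal/mol comes to -6.0 kcal/mol; at ωB97M-V/def2-TZVP the calculation gives -5.1 kcal/mol, 0.9 kcal/mol away, inside the margin.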